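Two alkenes meet the same azide, `Fc1cccc([N:7]=[N+:6]=[N-:4])c1`. The aryl ring sits on N7, and N4 is the terminal nitrogen. One alkene is `CO[CH:9]=[CH2:2]`, the other `N#CC[CH:9]=[CH2:2]`. In each, C2 is a methylene end and C9 bears the one group that differs. The methoxy member has an oxygen directly on C9; the cyanomethyl member has a saturated carbon on C9, and the cyano group is attached to that carbon. The reaction as drawn for the methoxy member is `Fc1cccc([N:7]=[N+:6]=[N-:4])c1.CO[CH:9]=[CH2:2]>>CO[C@@H:9]1[N:7](c2cccc(F)c2)[N:6]=[N:4][CH2:2]1`. N7-C9 forms and N4-C2 forms, so the azide and the alkene close a five-membered ring. The change sits on an atom that gains a bond.

What would the structures lead one to expect of this change? The forecaster reasoned that the filled orbital of the alkene would meet the empty orbital of the azide. It expected the oxygen lone pair of the methoxy group to feed the double bond and push density onto C2. The same oxygen should stabilise positive character at C9. The forecaster judged that the cyano group would withdraw density weakly through the saturated carbon. It expected no such help at C9 from the cyanomethyl group. The forecaster expected the methoxy member to have the lower barrier, and it guessed a figure for the gap.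

The setting, unless another is named: electronic energy, ωB97M-V/def2-TZVP//B3LYP-D3(BJ)/def2-SVP, the gas phase, with a barrier measured from the separated molecules. On the direction of the effect, the blind forecast that the methoxy member would have the lower barrier does not hold: the barrier in electronic energy above the separated molecules at ωB97M-V/def2-TZVP//B3LYP-D3(BJ)/def2-SVP in the gas phase for the cyanomethyl member, 18.3 kcal/mol, is lower than that for the methoxy member, 19.4 kcal/mol. The blind forecast of 4.0 kcal/mol for the gap by which the methoxy member would lie below the other, both barriers taken in electronic energy above the separated molecules at ωB97M-V/def2-TZVP//B3LYP-D3(BJ)/def2-SVP in the gas phase, came out 5.1 kcal/mol too large.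

How far apart do the two barriers lie? In the calculation, the barrier in electronic energy above the separated molecules at ωB97M-V/def2-TZVP//B3LYP-D3(BJ)/def2-SVP in the gas phase of the methoxy member lies 1.1 kcal/mol above that of the cyanomethyl member. The barrier in electronic energy above the separated molecules at B3LYP-D3(BJ)/def2-SVP in the gas phase for the cyanomethyl member, 12.0 kcal/mol, and that for the methoxy member, 12.3 kcal/mol, are about the same.

Where does the change show up at the transition state? Bond orders are Wiberg bond orders in the IAO basis and charges are IAO charges, at B3LYP-D3(BJ)/def2-SVP. The group stands on C9, and the new bond at that atom is N7-C9. N7-C9 at the transition state of the methoxy member, 2.27 Å, is longer than that bond at the transition state of the cyanomethyl member, 2.17 Å. The other new bond closes at the methylene end. What of N4-C2? N4-C2 at the transition state of the cyanomethyl member, 2.07 Å, and that bond at the transition state of the methoxy member, 2.05 Å, are about the same.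

How do the two new bonds compare inside each member? For the methoxy member, at the transition state of the methoxy member, N7-C9 is less advanced than N4-C2. For the cyanomethyl member the lengths give the comparison: N4-C2 at the transition state of the cyanomethyl member, 2.07 Å, is shorter than N7-C9, 2.17 Å. Along the path, the transition state is early in both members.

Where does each path end? The products are `CO[C@H]1CN=NN1c1cccc(F)c1` and `N#CC[C@@H]1CN=NN1c1cccc(F)c1`. The reaction energy in electronic energy between the separate, relaxed molecules of the two sides at ωB97M-V/def2-TZVP//B3LYP-D3(BJ)/def2-SVP in the gas phase for the cyanomethyl member, -30.9 kcal/mol, and that for the methoxy member, -31.9 kcal/mol, are about the same.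

What charge sits on the reacting atoms? At C9, the atom that carries the group, the charge on C9 at the transition state of the methoxy member, 0.12 e, is more positive than that at the transition state of the cyanomethyl member, -0.09 e. On the azide side the two nitrogens that take new bonds come next: the charge on N7 at the transition state of the methoxy member, -0.22 e, is more negative than that at the transition state of the cyanomethyl member, -0.19 e, and the charge on N4 at the transition state of the methoxy member, -0.16 e, is more negative than that at the transition state of the cyanomethyl member, -0.13 e. The methylene end remains. The charge on C2 at the transition state of the methoxy member, -0.35 e, is more negative than that at the transition state of the cyanomethyl member, -0.29 e.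

Does the charge on C2 at the transition state go along with the barrier in this pair?

In this pair the lower barrier in electronic energy above the separated molecules at ωB97M-V/def2-TZVP//B3LYP-D3(BJ)/def2-SVP in the gas phase goes with the less negative charge on C2 at the transition state.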